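What has to be known first is what is drawn: `C/[N+:9]([CH2-:7])=[CH:3]/[C:4](C)=O.COC(=O)[CH:6]=[CH2:2]>>COC(=O)[C@@H:6]1[CH2:7][N:9](C)[C@H:3]([C:4](C)=O)[CH2:2]1`. The forecaster pictured the three atoms C7, N9 and C3 adding across the carbon-carbon double bond of the other molecule. The step drawn here, read from left to right, is a 1,3-dipolar cycloaddition of an azomethine ylide to an alkene. Partner A is `[CH2-:7]/[N+:9](C)=[CH:3]\[C:4](C)=O`, which bears C3, C4, C7 and N9, and partner B is `[CH2:2]=[CH:6]C(=O)OC`, which bears C2 and C6.

What can be read off the drawing alone? Two bonds form, C3-C2 and C7-C6, and C2-C6 drops to a single bond, as does C3-N9. The product holds a five-membered ring with one nitrogen in it. C3 carries an acetyl group, C7 is a bare methylene end, C6 carries the ester group, and C2 is the bare methylene end of the alkene. The drawing also fixes which atoms meet: C3 meets C2, and C7 meets C6. It cannot say how far apart each pair stands at the transition state, how much bonding exists there, or what the passage costs.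

The forecaster reasoned that the acetyl group would pull density away from C3. It concluded, probably mistakenly, that C7 would be the more nucleophilic end of partner A; in such an ylide that end is usually the enolate-like carbon, here C3. The forecaster judged C2 to be the more electrophilic end of partner B. It argued that these two effects would partly cancel. The forecaster expected C3-C2 to be the shorter contact at the transition state because it thought C2 open and strongly electrophilic. C7-C6 should be the longer contact, because the forecaster thought C6 substituted and less polarized. The transition state should be early, with both forming bonds still long next to their product lengths. The forecaster reasoned that the filled orbital of the ylide would feed the empty orbital of the alkene. It expected the acetyl group to make the barrier higher than that of an ylide without such a group. The forecaster concluded with one figure for the barrier in enthalpy.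

Each of these claims needs its own test, and the distances come first. The path in the calculation runs through the exo transition state. How wide is the gap at the acetyl-bearing end? The optimised structure has C3-C2 measuring 2.30 Å at the transition state, next to C3-C2 measuring 1.56 Å at the product end of the path. The blind forecast of 2.25 Å for C3-C2 at the transition state proved 0.05 Å too short, which counts as a hit.

The methylene end of partner A needs the same check. At the saddle point the calculation shows C7-C6 measuring 2.36 Å, next to C7-C6 measuring 1.53 Å at the product end of the path. The blind forecast of 2.40 Å for C7-C6 at the transition state proved 0.04 Å too long, which counts as a hit.

A distance is still an indirect measure of bonding, and the bond orders speak to it directly. Charges are IAO charges and bond orders are Wiberg bond orders in the IAO basis, at B3LYP-D3(BJ)/def2-SVP. The forming bonds carry a bond order of 0.33 for C3-C2 at the transition state and a bond order of 0.29 for C7-C6. The bonds already present deserve a look as well: the computed structure has a bond order of 1.52 for C2-C6, beside a bond order of 1.12 for C3-C4 and a bond order of 1.39 for C7-N9. How much of the journey do the forming bonds have behind them? C3-C2 has made 32% of its change in bond order, and C7-C6 has made 28% of its change in bond order. The two forming bonds have made 30% of their change in bond order on average. C3-C2 and C7-C6 are about equally far along at the transition state.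

Now the look of the saddle point. The blind forecast that the transition state would be early holds: the transition state is early. Over the whole path, along the path the bonds change in one stage.

Does charge pass from one molecule to the other on the way up? Partner A has given up 0.17 e of charge at the transition state, and partner B has taken up 0.17 e of charge at the transition state.

Energies come next, and they need a convention: unless the sentence names something else, read every energy as enthalpy at ωB97M-V/def2-TZVP on geometries from B3LYP-D3(BJ)/def2-SVP in the gas phase and every barrier as measured from the separated molecules. What does it cost to bend each molecule into its shape at the saddle point? The electronic distortion energy of partner A at B3LYP-D3(BJ)/def2-SVP in the gas phase, 11.5 kcal/mol, is larger than that of partner B, 7.6 kcal/mol. What do the two bent molecules get back from each other? The calculation has an electronic interaction energy of -22.3 kcal/mol between the two distorted partners at the transition state at B3LYP-D3(BJ)/def2-SVP in the gas phase. And what does the finished ring offer? For the step as a whole there is a -53.2 kcal/mol reaction energy in enthalpy between the separate, relaxed molecules of the two sides at ωB97M-V/def2-TZVP//B3LYP-D3(BJ)/def2-SVP in the gas phase.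

How high is the pass itself? The climb comes out as a 2.0 kcal/mol barrier in enthalpy above the separated molecules at ωB97M-V/def2-TZVP//B3LYP-D3(BJ)/def2-SVP in the gas phase. The blind forecast of 10.0 kcal/mol for the barrier in enthalpy above the separated molecules at ωB97M-V/def2-TZVP//B3LYP-D3(BJ)/def2-SVP in the gas phase proved 8.0 kcal/mol too high.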